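Read the two reactions as drawn. In `[H]/[N:3]=[C:10](\C)[CH:7]=[CH2:8].O=[CH:9][NH2:2]>>C[C:10]1([NH2:3])[CH2:8][CH2:7]1.O=[C:9]=[NH:2]` the imine partner `[H]/N=C(\C)C=C` meets formamide, `NC=O`; in `[H]/[N:3]=[CH:10]/[CH:7]=[CH2:8].O=[CH:9][NH2:2]>>[CH2:7]1[CH2:8][CH:10]1[NH2:3].O=[C:9]=[NH:2]` the partner is `[H]/[N:3]=[CH:10]/[CH:7]=[CH2:8]`. The one thing changed is the group on C10: a methyl group in one member, a hydrogen in the other. C10 is a reacting atom itself. It is the carbon of the imine double bond to N3, and it takes on a new bond, C10-C8, which closes the three-membered ring of the product. Next to C10 sit N3, which receives H2, and C7, which receives H9.

Formamide gives up both hydrogens. N2-H2 breaks and C9-H9 breaks, while N3-H2 forms and C7-H9 forms. What remains of formamide is `N=C=O`, and the other product is `CC1(N)CC1` or `NC1CC1`. At the transition state the reacting atoms form a ring of eight atoms.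

How high is the barrier for a step that changes so many bonds, and what does the group on C10 do to it? Does the ring closure at C10 look different at the saddle point when the methyl group is there? For what comes next, energies are given in electronic energy at B3LYP-D3/TZVP in the gas phase, unless something else is named, and a barrier is counted from the separate reactants, each as the data set optimised it on its own. The energies are the RGD1 data set's own, at B3LYP-D3/TZVP; the set assigned each saddle point to its reaction with a trained classifier and reports no path followed from any of them at a DFT level; bond orders and charges are ours, at B3LYP-D3(BJ)/def2-SVP on the data set's geometries. On the effect of the group, the calculation finds that from the hydrogen member to the methyl member the barrier in electronic energy at B3LYP-D3/TZVP in the gas phase (above the separate reactants, each as the data set optimised it on its own) goes down by 1.2 kcal/mol, from 59.8 kcal/mol to 58.6 kcal/mol.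

Now the two saddle points, bond by bond; the bond orders are of Wiberg's kind, in the IAO basis, at B3LYP-D3(BJ)/def2-SVP on the data set's geometries. The group stands on C10. The bond to ask about here is the ring-closing one: the share of its change in bond order that C10-C8 has made at the transition state of the hydrogen member, 30%, and that at the transition state of the methyl member, 29%, are about the same. Within the methyl member, C7-H9 is further along than C10-C8 at the transition state of the methyl member, and at the transition state of the methyl member, C10-C8 is less advanced than N3-H2. Within the hydrogen member, at the transition state of the hydrogen member, C10-C8 is less advanced than H9-C7, and at the transition state of the hydrogen member, C10-C8 is less advanced than H2-N3.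

N3 is the neighbour of C10 across the imine bond. For the hydrogen arriving at N3, the share of its change in bond order that H2-N3 has made at the transition state of the hydrogen member, 79%, and the share of its change in bond order that N3-H2 has made at the transition state of the methyl member, 81%, are about the same. For the bond which that hydrogen leaves, the share of its change in bond order that N2-H2 has made at the transition state of the hydrogen member, 83%, and that at the transition state of the methyl member, 85%, are about the same.

C7 is the other neighbour of C10. For the hydrogen arriving at C7, the share of its change in bond order that H9-C7 has made at the transition state of the hydrogen member, 55%, and the share of its change in bond order that C7-H9 has made at the transition state of the methyl member, 58%, are about the same. On the formamide side of that transfer, the share of its change in bond order that C9-H9 has made at the transition state of the hydrogen member, 59%, and that at the transition state of the methyl member, 62%, are about the same. How do the two transfers compare within one saddle point? In the methyl member N3-H2 is further along than C7-H9 at the transition state of the methyl member, and at the transition state of the methyl member, C9-H9 and C7-H9 are about equally far along. In the hydrogen member at the transition state of the hydrogen member, H9-C7 is less advanced than H2-N3, and C9-H9 and H9-C7 are about equally far along at the transition state of the hydrogen member.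

Averaged over the five bonds, the mean share of their change in bond order that the several forming and breaking bonds have made at the transition state of the hydrogen member, 61%, and that at the transition state of the methyl member, 63%, are about the same. As to position, the transition state is late in both members. How evenly do the bonds change? The computed answer is that the synchronicity at the transition state of the hydrogen member, 0.84, and that at the transition state of the methyl member, 0.84, are about the same. What is left is the energy of the product side: the reaction energy in electronic energy at B3LYP-D3/TZVP in the gas phase (between the molecules of the two sides, each as the data set optimised it on its own) for the hydrogen member, 6.4 kcal/mol, and that for the methyl member, 5.7 kcal/mol, are about the same.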